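Which groups sit at the reacting atoms of `C[CH:7]([C:3](O)=[O:2])[CH:8](N)[OH:4]`? C8 carries an amino group, one hydrogen and a hydroxyl group made up of O4 and H4. Its neighbour C7 carries a methyl group, one hydrogen and C3, the carbon of a carboxylic acid group, whose carbonyl oxygen is O2 and whose other oxygen belongs to a hydroxyl group. Along the chain, C8, C7 and C3 lie in a row, with O4 at one end and O2 at the other.

What does the step make of this one molecule? It is drawn as `C[CH:7]([C:3](O)=[O:2])[CH:8](N)[OH:4]>>C[CH:7]=[C:3](O)[OH:2].N[CH:8]=[O:4]`. In this step a hydrogen-oxygen bond forms, a carbon-carbon bond breaks, a hydrogen-oxygen bond breaks, a carbon-carbon single bond becomes a double bond, a carbon-oxygen single bond becomes a double bond and a carbon-oxygen double bond becomes a single bond; the steps of its class, steps that start from one molecule, taken from two public data sets and computed anew, all share this pattern of bonds between the same elements. The class takes in which changing bonds share an atom and leaves out all else in a structure; in size the members go up to 10 non-hydrogen atoms.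

Which atoms carry those changes? The O2-H4 bond forms and H4-O4 breaks, with H4 as the atom shared by the two. C7-C8 breaks, and the one molecule becomes two. C8-O4 rises to a double bond, C3-C7 rises to a double bond, and C3-O2 drops to a single bond. At the saddle point the reacting atoms form a ring of six atoms: O2, H4, O4, C8, C7 and C3.

What is new in the products? One is `C[CH:7]=[C:3](O)[OH:2]`, an alkene with its double bond between C7 and C3, where C3 now bears two hydroxyl groups, the new one being O2 with the former H4. The other is formamide, `N[CH:8]=[O:4]`, in which C8 bears the carbonyl oxygen O4 along with its amino group and hydrogen.

The two barriers told here count from the minimum at the reactant end of the path; in this class one molecule passes through the saddle point; all at B3LYP-D3(BJ)/def2-SVP, geometries and harmonic frequencies too, as an ideal gas at 298.15 K and 1 atm. A Gibbs free energy of activation adds to the electronic barrier the changes in zero-point energy, thermal enthalpy and, times minus the temperature, entropy. This step's barrier is 25.8 kcal/mol in electronic energy and 21.6 kcal/mol in free energy: a correction of -4.2 kcal/mol. 31 of this class's steps give a median correction of -3.6 kcal/mol; their middle four fifths span -4.3 kcal/mol to -1.4 kcal/mol; the step told here lies inside that range. A margin of 2.2 kcal/mol around the electronic barrier less 3.6 kcal/mol took in at least four in five of these steps: keep it for a further step. Checked on this step itself: 22.2 kcal/mol from the rule, 21.6 kcal/mol from the calculation, a distance of 0.6 kcal/mol, inside the margin. On the same geometries the more reliable ωB97M-V/def2-TZVP gives this step an electronic barrier of 33.1 kcal/mol.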